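Bonds to track in `CC[C:1](=[O:7])/[C:2](F)=[C:4](/C)[O:9][C:3](C)=O>>CC/[C:1]([O:7][C:3](C)=O)=[C:2](\F)[C:4](C)=[O:9]`: O7-C3 forms and O9-C3 breaks, and the acetyl group, held through its carbonyl carbon C3, passes from O9 to O7. The reactant is an enol acetate that also carries a ketone. O9 is the enol oxygen, sitting on C4; C4 also bears a methyl group and is double-bonded to C2. C2 carries a fluorine atom and links C4 to C1. C1 is the ketone carbon, with O7 as its carbonyl oxygen and an ethyl group on it. C3 has a methyl group and its own carbonyl oxygen, which carries no label. Read as a chain, O7, C1, C2, C4, O9 puts the two oxygens at the ends and the fluorine-bearing carbon in the middle. Along that chain the double bonds shift: C1-C2 rises to a double bond and C2-C4 drops to a single bond, and O7-C1 drops to a single bond and C4-O9 rises to a double bond. In the product O7 is the enol oxygen on C1 and bears the acetyl group, and C4 is a ketone carbon with O9 as its carbonyl oxygen.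

We have computed 38 reactions of this reaction's class ourselves and counted them into a card (a summary in numbers, counted over reactions of one class); as drawn, each of them is a 1,5-shift of an acyl group between the two oxygens of an enol ester of a 1,3-dicarbonyl compound; all of them start from an enol formate, acetate or other ester formed at the acetyl group of a 1,3-diketone, or an enol acetate formed at the formyl group of a 3-oxoaldehyde; each holds 9 to 13 non-hydrogen atoms in all. A barrier counts from the minimum at the reactant end of the path; all energies are electronic, at ωB97M-V/def2-TZVP//B3LYP-D3(BJ)/def2-SVP in the gas phase. Half of the card's barriers lie under 14.3 kcal/mol, half over it; the middle eight tenths reach from 11.6 kcal/mol to 15.7 kcal/mol. On its own members, one left out at a time, the card's estimate errs by 1.5 kcal/mol on the mean and stays within two kcal/mol for 71% of them. This reaction's own estimate, made without it, is 14.3 kcal/mol. 16.9 kcal/mol is the barrier from this reaction's own calculation. The range of eight in ten of the card's barriers has this one over its upper end. The estimate is 2.6 kcal/mol too low; this miss is larger than the card's mean error, 1.5 kcal/mol. At the saddle point, for O7-C3 the card's middle eight tenths run from 1.67 Å to 1.77 Å, the card's estimate is 1.74 Å, the calculated length 1.76 Å; for O9-C3 the card's middle eight tenths run from 1.67 Å to 1.78 Å, the card's estimate is 1.74 Å, the calculated length 1.76 Å.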